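What the forecaster could see was the drawn reaction, `c1cc([C:3]([CH2:4][CH2:9][CH:8]=[CH2:2])=[CH2:6])ccn1>>c1cc([C:3](=[CH2:4])[CH2:6][CH2:2][CH:8]=[CH2:9])ccn1`, the list of bonds that change, and the level and medium asked about. No length, no bond order and no energy from the calculation was available to it. The structures themselves say a good deal. The reactant `C=CCCC(=C)c1ccncc1` carries a chain of six carbon atoms, running from C6 through C3, C4 and C9 to C8 and C2, with a pyridyl ring attached at C3. C2-C6 forms between the two methylene ends of the chain, and C9-C4 breaks in its middle. The product `C=CCCC(=C)c1ccncc1` has the same constitution as the reactant, with the pyridyl ring still on C3. The reacting atoms form a ring of six atoms at the transition state, in a chair shape.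

From that identity of the two sides the forecaster reasoned that both ends of the path should have the same energy. It reasoned that the chair would then be symmetric, with the forming and the breaking bond of equal length, and that this alone should make the transition state central. The forecaster argued that both reacting bonds touch a carbon joined to C3, so that the substituent would act on both alike. On the lengths themselves, the forecaster thought that the pyridyl ring on the middle carbon of one allyl part would take up radical-like character developing at the inner carbons of the chair. It reasoned that this should pull the two partial bonds in tighter than in an unsubstituted chair. The same delocalisation was expected to bring the barrier below that of the unsubstituted diene.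

The geometry comes first. In the optimised saddle point one finds C2-C6 at 1.79 Å at the transition state, against C2-C6 at 1.54 Å at the product end of the path. For this forming bond, the blind forecast of 1.87 Å for C2-C6 at the transition state is 0.08 Å longer than the calculated value and counts as a hit. The bond in the middle of the chain starts with C9-C4 at 1.54 Å at the reactant end of the path, and the saddle point has C9-C4 at 1.79 Å at the transition state. The forecast of 1.87 Å for C9-C4 is 0.08 Å longer than the calculated value and counts as a hit.

How far the electrons have moved is a separate question from the distances, and it needs a convention: charges are IAO charges and bond orders are Wiberg bond orders in the IAO basis, at B3LYP-D3(BJ)/def2-SVP. The calculation assigns a bond order of 0.68 for C2-C6 at the transition state and a bond order of 0.68 for C9-C4. The four bonds that only change their order appear in pairs, with a bond order of 1.31 for C8-C9 and a bond order of 1.31 for C2-C8 on the unsubstituted side of the chair. On the side that bears the pyridyl ring stand a bond order of 1.25 for C4-C3 and a bond order of 1.25 for C3-C6. Expressed as progress, the two forming and breaking bonds have made 50% of their change in bond order on average. Concerning where the saddle point lies along the path, the blind forecast that the transition state would be central holds: this is a central transition state.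

The energies remain. Their convention is this: unless something else is named, an energy here is an electronic energy at ωB97M-V/def2-TZVP on geometries from B3LYP-D3(BJ)/def2-SVP in the gas phase, and a barrier is counted from the reactant at its lowest located minimum. Between the two sides the computed balance is a reaction energy of -0.1 kcal/mol in electronic energy between the separate, relaxed molecules of the two sides at ωB97M-V/def2-TZVP//B3LYP-D3(BJ)/def2-SVP in the gas phase. The height of the saddle point depends on the functional applied to the fixed geometries: with the saddle point and the minima on both sides kept as optimised at B3LYP-D3(BJ)/def2-SVP, the barrier in electronic energy above the reactant at its lowest located minimum in the gas phase comes to 29.2 kcal/mol at B3LYP-D3(BJ)/def2-SVP, 32.4 kcal/mol at M06-2X/6-311+G(d,p), 33.1 kcal/mol at M06-2X/def2-TZVP, 33.9 kcal/mol at ωB97X-D/6-311+G(d,p) and 35.7 kcal/mol at ωB97M-V/def2-TZVP. On the value at the last of these levels, the blind forecast of 29.5 kcal/mol for the barrier in electronic energy above the reactant at its lowest located minimum at ωB97M-V/def2-TZVP//B3LYP-D3(BJ)/def2-SVP in the gas phase lies 6.2 kcal/mol under the calculated value.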